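Which groups sit on or next to the reacting atoms in `c1ccc([N+:3](=[CH2:2])[CH-:4]/[CH:6]=[CH:7]\[CH3:5])cc1>>c1ccc([N:3]([CH3:2])/[CH:4]=[CH:6]\[CH:7]=[CH2:5])cc1`? On the left, C2 is a methylene carbon with a double bond to N3, and a phenyl group sits on N3. C5 is the carbon of a methyl group on C7, and H5 is one of its three hydrogens.

The step drawn here, read from left to right, is a [1,6] shift of hydrogen from a methyl group, cis to the dipole on the far carbon of the vinyl group, to the methylene end of a vinyl azomethine ylide, giving an N-methyl-1-aminodiene.

What is each molecule? The left side is a single molecule with two formal charges, positive on N3 and negative on C4. C4 bears one hydrogen and stands next to the cis double bond between C6 and C7. The right side is a single uncharged molecule, an aminodiene, in which N3 and C4 carry no formal charge.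

Which bonds to hydrogen are new, and which are gone? H5-C5 breaks and H5-C2 forms. C2 ends with three hydrogens, as a methyl group on N3, and C5 ends with two, as the methylene end of the diene.

What becomes of the bonds between the heavy atoms? N3-C2 drops to a single bond, and C7-C6 drops to a single bond. C5-C7 rises to a double bond. C6-C4 rises to a double bond, drawn cis, with N3 and C7 on the same side of it.

A reaction energy here is the product side's energy less the reactant side's, taken between the reactant and the product, each at its lowest located minimum; in this class one molecule becomes another; everything here is at B3LYP-D3(BJ)/def2-SVP in the gas phase, the geometries and harmonic frequencies too. This step's reaction energy: -25.1 kcal/mol in electronic energy, -23.8 kcal/mol with zero-point energy; the correction is +1.3 kcal/mol. With the count of molecules unchanged no vibration is won from free motion or lost to it; each vibration holds zero-point energy even at absolute zero, and the correction comes from how stiff the vibrations are on either side. Over all 17,607 computed steps in which one molecule becomes another, whatever their class, none larger than 26 non-hydrogen atoms, the middle one of the corrections is 0.0 kcal/mol; four in five stay between -0.9 kcal/mol and +1.9 kcal/mol; a step of an unknown class can go by the rule by the count of molecules: its electronic reaction energy alone, with a margin of 1.9 kcal/mol. Within the class, over 127 counted steps, the correction has its median at +1.0 kcal/mol; +0.6 kcal/mol to +1.6 kcal/mol holds four of five; this step's own correction lies inside that range. The class's rule gives a further step's reaction energy with zero-point energy as its electronic reaction energy plus 1.0 kcal/mol, and its margin is 0.6 kcal/mol, and at least four in five of the counted corrections lie that near the median; neither margin says how accurate a reaction energy is at this level: each measures the spread of the correction; the class's margin, 0.6 kcal/mol, is more than half of its median correction's 1.0 kcal/mol: the class's rule tells the sign of the correction rather than its size. Worked on this step, the rule by the count of molecules keeps -25.1 kcal/mol; the calculation has -23.8 kcal/mol; the two lie 1.3 kcal/mol apart, inside the count's margin of 1.9 kcal/mol. By the class's rule the estimate is -25.1 kcal/mol plus 1.0 kcal/mol, or -24.1 kcal/mol: a gap of 0.3 kcal/mol to the computed -23.8 kcal/mol, inside that rule's margin of 0.6 kcal/mol; of the two the class's rule lands nearer.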